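`C[Si-:6](C)[S@H+:8]C1(c2cccc(Cl)c2)CC1>>C[SiH:6](C)[S:8]C1(c2cccc(Cl)c2)CC1`

`C[Si-:6](C)[S@H+:8]C1(c2ccccc2Cl)CC1>>C[SiH:6](C)[S:8]C1(c2ccccc2Cl)CC1`

The two reactions drawn here belong to one class: read from left to right, each is a shift of a hydrogen from sulfur to silicon in the Lewis adduct of a silylene with a single thiol molecule, the second half of the insertion into the S-H bond, computed in the gas phase.

Same in both: a dimethylsilylene bound to the sulfur of a cyclopropanethiol bearing a chlorophenyl group. Si6 carries two methyl groups and a formal negative charge. S8 carries a formal positive charge and is bonded to Si6, H8 and one cyclopropane carbon. The cyclopropane is a three-membered carbon ring, and that one ring carbon also holds the chlorophenyl group. The bond change is identical in the 3-chlorophenyl member and the 2-chlorophenyl member: S8-H8 breaks and Si6-H8 forms. Si6 and S8 are drawn joined on both sides of the arrow. The one change between the members is where the chlorine stands on the phenyl ring. In the 2-chlorophenyl member it sits on the ring carbon directly next to the carbon bonded to the cyclopropane; in the 3-chlorophenyl member one ring carbon lies between those two. Note for later: the phenyl ring hangs on the carbon next to S8, and the chlorine is further off, out on that ring. The products are neutral silanes: Si6 holds the former H8, its two methyl groups and S8, and S8 links Si6 to the cyclopropane carbon.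

A gap is called only where it is larger than 1.0 kcal/mol; the geometries come from B3LYP-D3(BJ)/def2-SVP for both levels; the zero of both barriers is the reactant at its lowest located minimum; the numbers compared are electronic energies in the gas phase.

The 3-chlorophenyl member's barrier stands at 10.5 kcal/mol and the 2-chlorophenyl member's at 12.1 kcal/mol at B3LYP-D3(BJ)/def2-SVP: the 3-chlorophenyl member has the lower barrier, by 1.6 kcal/mol.

The barriers at B3LYP-D3(BJ)/def2-TZVP are 11.4 kcal/mol for the 3-chlorophenyl member and 12.5 kcal/mol for the 2-chlorophenyl member; the gap is 1.1 kcal/mol, and the lower barrier is the 3-chlorophenyl member's.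

The 3-chlorophenyl member's barrier moves by +0.9 kcal/mol from B3LYP-D3(BJ)/def2-SVP to B3LYP-D3(BJ)/def2-TZVP, the 2-chlorophenyl member's by +0.4 kcal/mol; the 2-chlorophenyl member's barrier less the 3-chlorophenyl member's makes a gap of +1.6 kcal/mol before the change and of +1.1 kcal/mol after, a move of 0.5 kcal/mol.

With 123 pairs of 117 reactions of this class counted, a single barrier moves by a median of 1.3 kcal/mol, the gap of a pair by a median of 0.2 kcal/mol, signs left aside; eight of ten gaps stay within 0.4 kcal/mol; taken over the 50 pairs whose gap is called at B3LYP-D3(BJ)/def2-SVP: the same order at B3LYP-D3(BJ)/def2-TZVP in 41, the other order in none, too close to call in 9; this pair is among those counted.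

For a further pair of this class, the gap at B3LYP-D3(BJ)/def2-TZVP is usually found within 0.4 kcal/mol of the gap at B3LYP-D3(BJ)/def2-SVP; a single barrier is another matter: its median move, 1.3 kcal/mol, is at least twice the gap's, 0.2 kcal/mol; none of these numbers says how accurate either level is.

This pair's own move of the gap, 0.5 kcal/mol, lies beyond the 0.4 kcal/mol that covers eight cases of ten; and the order stands: the lower barrier is the 3-chlorophenyl member's at B3LYP-D3(BJ)/def2-SVP and at B3LYP-D3(BJ)/def2-TZVP.

How often such an estimate holds was counted on some computed cases of the class; for further cases it may hold less often.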